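I start with what is drawn. The reactant is `C=[C:9](C)[C:5](=[O:7])[N:4]=[C:3](N)N`. C5 is a carbonyl carbon, double-bonded to O7. On one side it carries C9, the substituted carbon of an isopropenyl group, which bears a methyl group and a terminal methylene. On the other side C5 is bonded to N4. N4 is double-bonded to C3, and C3 holds two amino groups.

Now the product, `C=[C:9](C)[C:3](N)(N)[N:4]=[C:5]=[O:7]`. C9 has left C5 and sits on C3. So C5-C9 breaks and C3-C9 forms. The isopropenyl group moves across N4, from one neighbour of the nitrogen to the other. C3 ends with four single bonds: two amino groups, C9 and N4. C3-N4 drops to a single bond. C5-N4 rises to a double bond. C5 keeps O7 and is left as the middle atom of an isocyanate group.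

I picture the saddle point next. C9 has to be in reach of both C5 and C3 while N4 links them. That closes a ring of four reacting atoms at the saddle point: C3, N4, C5, C9. O7 stays outside this ring, and so does the changing bond C5-O7.

What do I want to know? How high is the barrier for this shift? How does the product end compare with the reactant end in energy? And how does the number depend on the level that is named with it?

I fix the convention before any energy: what follows is electronic energy at B3LYP-D3(BJ)/def2-SVP in the gas phase wherever nothing else is named, with each barrier counted from the minimum at the reactant end of the path.

For the barrier I go through the levels one after another: keeping the structures of the saddle point and of the minima on both sides as B3LYP-D3(BJ)/def2-SVP gave them, the barrier in electronic energy above the minimum at the reactant end of the path in the gas phase is 74.6 kcal/mol at B3LYP-D3(BJ)/def2-SVP, 77.1 kcal/mol at B3LYP/def2-SVP and 74.5 kcal/mol at ωB97M-V/def2-TZVP.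

Two of these levels differ in the dispersion term alone, and at B3LYP-D3(BJ)/def2-SVP, in electronic energy, the D3(BJ) dispersion term lowers the barrier, counted from the minimum at the reactant end of the path, by 2.5 kcal/mol.

Next the other functional with the other basis set: going from B3LYP-D3(BJ)/def2-SVP to ωB97M-V/def2-TZVP//B3LYP-D3(BJ)/def2-SVP, in electronic energy in the gas phase, moves the barrier, counted from the minimum at the reactant end of the path, by 0.1 kcal/mol, which counts as about the same.

Now the product end. The geometry's own level yields a 23.1 kcal/mol reaction energy in electronic energy between the minima at the two ends of the path at B3LYP-D3(BJ)/def2-SVP in the gas phase.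

With the dispersion term left out I get a 24.9 kcal/mol reaction energy in electronic energy between the minima at the two ends of the path at B3LYP/def2-SVP//B3LYP-D3(BJ)/def2-SVP in the gas phase.

The remaining single point comes out as a 19.1 kcal/mol reaction energy in electronic energy between the minima at the two ends of the path at ωB97M-V/def2-TZVP//B3LYP-D3(BJ)/def2-SVP in the gas phase.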